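`CC(=O)C[N:4]1CCCC1.C[CH2:7][Cl:1]`

Start with what is drawn. N4 is the nitrogen of a five-membered ring, and its third carbon neighbour is a methylene group that leads straight to a ketone carbonyl. C7 carries a methyl group, two hydrogens and Cl1. The whole step is `CC(=O)C[N:4]1CCCC1.C[CH2:7][Cl:1]>>CC(=O)C[N+:4]1([CH2:7]C)CCCC1.[Cl-:1]`. The step drawn here, read from left to right, is a Menshutkin reaction (an amine with an alkyl halide). N4-C7 forms and C7-Cl1 breaks. In the drawn product N4 has four carbon neighbours and a formal positive charge, and Cl1 stands alone as chloride. The ring and the ketone keep the same bonds on both sides.

From these structures one would expect no intermediate, and the forecaster concluded that the path would run in one stage. The forecaster thought the methyl group on C7 would raise the barrier a bit over the simplest case. The ring should expose the lone pair on N4, and the nearby ketone should temper the nucleophilicity of that nitrogen. Chloride was expected to be a moderate leaving group that would add to the cost. The forecaster inferred its figure for the barrier from these points. The forecaster reasoned that a neutral nitrogen must create separated charge, so C7-Cl1 should change before N4-C7. The forecaster argued that this charge separation would keep the transition state central.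

Now the calculation. For everything that comes, energies are given in electronic energy at B3LYP-D3(BJ)/ma-def2-SVP (with p functions on hydrogen) in a conductor-like polarizable continuum model of acetonitrile and a barrier is counted from the complex of the two partners, unless something else is named; the geometries were optimised in that medium too. Bond orders are Wiberg bond orders in the IAO basis.

In the calculated path, watch N4, C7 and Cl1: once 3% of the stretch of the path in which the bonds change lies behind, the electronic energy at B3LYP-D3(BJ)/ma-def2-SVP (with p functions on hydrogen) in a conductor-like polarizable continuum model of acetonitrile has come to 4.0 kcal/mol above the complex of the two partners; N4-C7 measures 2.68 Å (bond order 0.05), C7-Cl1 measures 1.96 Å (0.85).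

Where does the transition state lie? The transition state is reached at 39% of the stretch of the path in which the bonds change. The two bonds to read at that spot are N4-C7 and C7-Cl1: once 39% of the stretch of the path in which the bonds change lies behind, the electronic energy at B3LYP-D3(BJ)/ma-def2-SVP (with p functions on hydrogen) in a conductor-like polarizable continuum model of acetonitrile has come to 11.2 kcal/mol above the complex of the two partners; N4-C7 measures 2.32 Å (bond order 0.28), C7-Cl1 measures 2.33 Å (0.48).

How high is the climb? The calculation gives a barrier that comes to 17.6 kcal/mol in electronic energy above the complex of the two partners at ωB97M-V/def2-TZVP//B3LYP-D3(BJ)/ma-def2-SVP (with p functions on hydrogen) in a conductor-like polarizable continuum model of acetonitrile. Beside it stands a barrier that comes to 11.2 kcal/mol in electronic energy above the complex of the two partners at B3LYP-D3(BJ)/ma-def2-SVP (with p functions on hydrogen) in a conductor-like polarizable continuum model of acetonitrile. The blind forecast of 27.0 kcal/mol for the barrier in electronic energy above the complex of the two partners at B3LYP-D3(BJ)/ma-def2-SVP (with p functions on hydrogen) in a conductor-like polarizable continuum model of acetonitrile lies 15.8 kcal/mol over the calculated value. The blind forecast that the transition state would be central does not hold: judged by how far the bond changes have come, the transition state is early. On the sequence of the two bond changes: the forecast that C7-Cl1 would change before N4-C7 along the path has the numbers leaning in its favour: they put C7-Cl1 ahead, though not by enough on every measure for a firm call. As for the shape of the path, the forecast that the path would run in one stage holds: the path has a single stage.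

At 39% of the stretch of the path in which the bonds change, the path is not yet at its end: the energy there lies 35.8 kcal/mol above the minimum at the product end of the path. The calculation gives a reaction energy of -24.6 kcal/mol in electronic energy between the minima at the two ends of the path at B3LYP-D3(BJ)/ma-def2-SVP (with p functions on hydrogen) in a conductor-like polarizable continuum model of acetonitrile.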